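In the diene `[CH2:1]=[CH:3][C:5](=[CH2:4])C(F)(F)F` a trifluoromethyl group sits on C5, an inner carbon, and C5 is directly bonded to the methylene end C4. The other methylene end, C1, is bonded to C3, which bears one hydrogen and no other group. In `[O:2]=[CH:6]C(F)F` a difluoromethyl group sits on the carbonyl carbon C6, while the carbonyl oxygen O2 bears no group at all. The step as drawn is `FC(F)(F)[C:5]([CH:3]=[CH2:1])=[CH2:4].FC(F)[CH:6]=[O:2]>>FC(F)[C@@H:6]1[CH2:1][CH:3]=[C:5](C(F)(F)F)[CH2:4][O:2]1`. As drawn, from left to right, this step is a hetero-Diels-Alder reaction of a diene with a heterodienophile.

Two bonds form: C1-C6 joins the methylene end at C1 to the carbonyl carbon, and C4-O2 joins the other methylene end to the oxygen. C1-C3 and C5-C4 each drop to a single bond, C3-C5 rises to a double bond, and C6-O2 drops to a single bond. The product `FC(F)[C@@H]1CC=C(C(F)(F)F)CO1` therefore contains a six-membered ring with one oxygen atom. At the saddle point the reacting atoms form a ring of six atoms, and its shape is exo, with the difluoromethyl group as the reference group. The saddle point and the minima on both sides were optimised at B3LYP-D3(BJ)/def2-SVP, and each other level named below is a single point on those geometries.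

How high is the barrier of this step, and how far does the number differ from level to level? To begin, here the level is B3LYP-D3(BJ)/def2-SVP in the gas phase, energies are told in electronic energy and a barrier is measured from the separated molecules, save where something else is named. The geometry's own level yields a barrier of 12.4 kcal/mol at B3LYP-D3(BJ)/def2-SVP in the gas phase, in electronic energy, above the separated molecules. The first single point on these structures yields a barrier of 19.1 kcal/mol at B3LYP/def2-SVP//B3LYP-D3(BJ)/def2-SVP in the gas phase, in electronic energy, above the separated molecules. The second brings in another functional and another basis set, and it yields a barrier of 18.6 kcal/mol at M06-2X/def2-TZVP//B3LYP-D3(BJ)/def2-SVP in the gas phase, in electronic energy, above the separated molecules. The third single point gives a barrier of 18.7 kcal/mol at ωB97X-D/6-311+G(d,p)//B3LYP-D3(BJ)/def2-SVP in the gas phase, in electronic energy, above the separated molecules.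

What is the energy of the whole step at these levels? The geometry's own level yields a reaction energy of -36.4 kcal/mol at B3LYP-D3(BJ)/def2-SVP in the gas phase, in electronic energy, between the separate, relaxed molecules of the two sides. The first single point yields a reaction energy of -31.2 kcal/mol at B3LYP/def2-SVP//B3LYP-D3(BJ)/def2-SVP in the gas phase, in electronic energy, between the separate, relaxed molecules of the two sides. The second yields a reaction energy of -36.6 kcal/mol at M06-2X/def2-TZVP//B3LYP-D3(BJ)/def2-SVP in the gas phase, in electronic energy, between the separate, relaxed molecules of the two sides. The third gives a reaction energy of -35.9 kcal/mol at ωB97X-D/6-311+G(d,p)//B3LYP-D3(BJ)/def2-SVP in the gas phase, in electronic energy, between the separate, relaxed molecules of the two sides.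

How large is each shift against the geometry's own level? Taking the single points in the same order, in electronic energy in the gas phase, the change from B3LYP-D3(BJ)/def2-SVP to B3LYP/def2-SVP//B3LYP-D3(BJ)/def2-SVP raises the barrier, counted from the separated molecules, by 6.7 kcal/mol. For the second single point, in electronic energy in the gas phase, the change from B3LYP-D3(BJ)/def2-SVP to M06-2X/def2-TZVP//B3LYP-D3(BJ)/def2-SVP raises the barrier, counted from the separated molecules, by 6.2 kcal/mol. For the third, in electronic energy in the gas phase, the change from B3LYP-D3(BJ)/def2-SVP to ωB97X-D/6-311+G(d,p)//B3LYP-D3(BJ)/def2-SVP raises the barrier, counted from the separated molecules, by 6.3 kcal/mol.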